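I begin with what the forecaster could see. It had the drawn structures, the bonds that change, the level, the medium and the questions. It had no number from the calculation. I start from the same drawing.

Here is the step: `c1ccc([N-:1][N+:6]#[CH:3])cc1.CCO[C:9]#[CH:2]>>CCO[c:9]1[cH:3][n:6][n:1](-c2ccccc2)[cH:2]1`.

The step drawn here, read from left to right, is a 1,3-dipolar cycloaddition of a nitrile imine to an alkyne.

Partner A is `[CH:3]#[N+:6][N-:1]c1ccccc1`, which bears N1, C3 and N6, and partner B is `[CH:2]#[C:9]OCC`, which bears C2 and C9.

I read the drawing atom by atom. In partner A, N1 carries the phenyl ring and a formal negative charge. N6 stands between N1 and C3 and carries a formal positive charge. C3 bears one hydrogen and is triply bonded to N6. In partner B, C9 bears the ethoxy group through its oxygen. C2 is the terminal carbon, with its hydrogen, and it shares a triple bond with C9. Two bonds form: C3-C9 and N1-C2. I count the atoms of the product ring. There are five: N1, N6, C3, C9 and C2. The phenyl ring stays on N1, and the ethoxy group stays on C9. I commit to that map before any number.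

Now I retrace the forecaster's reasoning. The forecaster reasoned that the ethoxy group would make C2 electron-rich and C9 electron-poor. It reasoned that N1 would remain the nucleophilic end of partner A and C3 the electrophilic end. The forecaster concluded that joining C3 to C9 and N1 to C2 would be a polarity-mismatched pairing. It expected that mismatch to raise the barrier. It reasoned that a dipole with only hydrogen on carbon would be very reactive. The small size of partner B should also pull the barrier back down. Both new bonds should be long at the transition state. The forecaster expected C3-C9 to be slightly shorter than N1-C2. It reasoned that carbon-carbon overlap would develop a little faster, and that the phenyl on N1 would slow that end. The forecaster judged the transition state central, since both bonds would be partly built.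

Now I open the calculation. Before any energy I fix the convention: energies are given in electronic energy at ωB97M-V/def2-TZVP//B3LYP-D3(BJ)/def2-SVP in the gas phase and a barrier is counted from the complex of the two partners, unless something else is named. How high is the climb?

Level after level on the same structures (the saddle point and the minima on both sides, from B3LYP-D3(BJ)/def2-SVP), the barrier in electronic energy above the complex of the two partners in the gas phase reads 10.5 kcal/mol at B3LYP-D3(BJ)/def2-SVP, 9.6 kcal/mol at B3LYP/6-31G(d), 13.4 kcal/mol at M06-2X/def2-TZVP, 10.3 kcal/mol at PBE0-D3(BJ)/def2-TZVP and 12.4 kcal/mol at ωB97M-V/def2-TZVP. The blind forecast of 13.0 kcal/mol for the barrier in electronic energy above the complex of the two partners at ωB97M-V/def2-TZVP//B3LYP-D3(BJ)/def2-SVP in the gas phase lies 0.6 kcal/mol over the calculated value and counts as a hit.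

I go on to the far end of the path. Next comes a reaction energy that comes to -109.5 kcal/mol between the minima at the two ends of the path, in electronic energy at ωB97M-V/def2-TZVP//B3LYP-D3(BJ)/def2-SVP in the gas phase. I test the surrounding medium too. The barrier, counted from the complex of the two partners, moves by 0.3 kcal/mol on the way from the gas phase into the SMD (solvation model based on density) continuum model of acetonitrile, at B3LYP-D3(BJ)/def2-SVP, in electronic energy: the two values count as about the same. I try one more continuum. The barrier, counted from the complex of the two partners, moves by 0.3 kcal/mol on the way from the gas phase into the SMD (solvation model based on density) continuum model of toluene, at B3LYP-D3(BJ)/def2-SVP, in electronic energy: the two values count as about the same.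

Now the geometry. I want the end points of the two new bonds. I note C3-C9 measuring 1.42 Å at the product end of the path and N1-C2 measuring 1.38 Å.

Then I go back to the saddle point. The optimised structure has C3-C9 measuring 2.24 Å at the transition state. The forecast of 2.22 Å for C3-C9 is 0.02 Å shorter than the calculated value and counts as a hit. The other new bond comes in as N1-C2 measuring 2.61 Å. The forecast of 2.36 Å for N1-C2 is 0.25 Å shorter than the calculated value.

Distance is one measure. Bond order is another, and I need its definition: by bond order is meant the Wiberg bond order in the IAO basis, by charge the IAO charge, at B3LYP-D3(BJ)/def2-SVP. The new bonds stand at C3-C9 with a bond order of 0.23 at the transition state and N1-C2 with a bond order of 0.15. Then there are the bonds inside the partners. The computed structure carries N6-N1 with a bond order of 1.44, C3-N6 with a bond order of 2.14 and C9-C2 with a bond order of 2.53.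

I check the charge passing between the partners. Partner A has given up 0.04 e of charge at the transition state, and partner B has taken up 0.04 e of charge at the transition state.

One question remains. How far along is the saddle point? C3-C9 has covered 18% of the way to its product bond order at the transition state, and N1-C2 has covered 12% of the way to its product bond order. The two forming bonds have made 15% of their change in bond order on average. The balance between the two new bonds comes to a synchronicity of 0.81 at the transition state. The blind forecast that the transition state would be central does not hold: the saddle point is early.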